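The forecaster in this case could see the two structures, the bonds that change, the level and the medium, and it could see no number of the calculation. The reaction as drawn is `CC(C)(C)[N+:8](=[CH2:1])[O-:3].C[Se][CH:5]=[CH2:7]>>C[Se][C@@H:5]1[CH2:1][N:8](C(C)(C)C)[O:3][CH2:7]1`. As drawn, from left to right, this step is a 1,3-dipolar cycloaddition of a nitrone to an alkene. Partner A is `[CH2:1]=[N+:8]([O-:3])C(C)(C)C`, which bears C1, O3 and N8, and partner B is `[CH2:7]=[CH:5][Se]C`, which bears C5 and C7. In partner A, C1 is a methylene end double-bonded to N8, and N8 carries a tert-butyl group and the formal positive charge, while O3 on N8 carries the formal negative charge. In partner B, C5 bears the methylseleno group and is double-bonded to the methylene end C7. Two bonds form, C1-C5 and O3-C7, and a ring of five atoms closes: C5, C1, N8, O3 and C7. As drawn, C1-N8 and C5-C7 each drop to a single bond.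

From these structures the forecaster reasoned that the ring closure would be favourable in enthalpy but would pay an entropy cost for bringing two molecules together. It reasoned that selenium would donate a lone pair into the double bond and would leave C7 as the electron-rich end. The forecaster concluded that the bonding of C7 to O3 would give only a moderate electronic match. The barrier should therefore sit somewhat above that of the best-matched orientation. For the lengths, the forecaster assumed that C1 would be the more electrophilic site of partner A. It thought that selenium would stabilize C5 as partial positive or radical character built up. C1-C5 was thus expected to be the shorter forming bond and O3-C7 the longer one. Both forming bonds were expected to stay distant from their final lengths, so the transition state should be central.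

Unless the sentence names something else, read every energy as free energy (harmonic, 1 M) at ωB97M-V/def2-TZVP on geometries from B3LYP-D3(BJ)/def2-SVP in the gas phase and every barrier as measured from the separated molecules. The calculation gives the step a barrier of 26.1 kcal/mol at ωB97M-V/def2-TZVP//B3LYP-D3(BJ)/def2-SVP in the gas phase, in free energy (harmonic, 1 M), above the separated molecules. The blind forecast of 24.0 kcal/mol for the barrier in free energy (harmonic, 1 M) above the separated molecules at ωB97M-V/def2-TZVP//B3LYP-D3(BJ)/def2-SVP in the gas phase was 2.1 kcal/mol too low. The overall step carries a reaction energy of -16.2 kcal/mol at ωB97M-V/def2-TZVP//B3LYP-D3(BJ)/def2-SVP in the gas phase, in free energy (harmonic, 1 M), between the separate, relaxed molecules of the two sides. The separated partners have the HOMO of partner B at -5.7 eV at B3LYP-D3(BJ)/def2-SVP and the LUMO of partner A at -0.6 eV at B3LYP-D3(BJ)/def2-SVP. Of the two pairings of frontier orbitals, the gap from the HOMO of partner B to the LUMO of partner A at B3LYP-D3(BJ)/def2-SVP, 5.1 eV, is smaller than the gap from the HOMO of partner A to the LUMO of partner B at B3LYP-D3(BJ)/def2-SVP, 5.9 eV.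

The geometry of the saddle point comes next. This structure has a single imaginary frequency of 405i cm-1, and along the path the bonds change in one stage. For the new carbon-carbon contact, the optimised structure has C1-C5 at 2.13 Å at the transition state. The forecast of 2.18 Å for C1-C5 was 0.05 Å too long, which counts as a hit. The carbon-oxygen contact appears in the same structure with O3-C7 at 2.03 Å. The forecast of 2.32 Å for O3-C7 was 0.29 Å too long. The closed ring has C1-C5 at 1.53 Å at the product end of the path and O3-C7 at 1.41 Å.

Lengths alone leave open how much of each bond exists at the saddle point, and bond orders speak to that. The bond orders are of Wiberg's kind, in the IAO basis and the charges are IAO charges, at B3LYP-D3(BJ)/def2-SVP. The saddle point shows C1-C5 with a bond order of 0.43 at the transition state and O3-C7 with a bond order of 0.42. Within the frameworks of the two partners it has C1-N8 with a bond order of 1.36, C5-C7 with a bond order of 1.48 and N8-O3 with a bond order of 1.21. Put as progress, C1-C5 has made 43% of its change in bond order, and O3-C7 has made 43% of its change in bond order. C1-C5 and O3-C7 are about equally far along at the transition state, with a synchronicity of 0.99 at the transition state. The motion across the saddle point divides in its own way: C1-C5 makes up 61% of the stretching of the two forming bonds in the imaginary mode, and O3-C7 makes up 39% of the stretching of the two forming bonds in the imaginary mode. On average the two forming bonds stand at 43% of their change in bond order at the transition state. Turning to the transition state as a whole, the blind forecast that the transition state would be central holds: this is a central transition state.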